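`O=[CH:9][NH:4][CH2:5][C@H:7](O)[CH3:2]`

Six atoms make up the ring in which the bonds change at the saddle point: H2, C2, C7, C5, N4 and C9. In the reactant `O=[CH:9][NH:4][CH2:5][C@H:7](O)[CH3:2]` five of them already form a chain, the methyl carbon C2 being bonded to the carbinol carbon C7, C7 to the methylene carbon C5, C5 to the nitrogen N4, and N4 to the formyl carbon C9. H2 is one of the methyl hydrogens on C2, so the ring is completed once H2 reaches C9. Going round the ring, C2-H2 breaks and C9-H2 forms, which moves the hydrogen from the methyl group to the formyl carbon. C7-C5 breaks and N4-C9 breaks, which cuts the chain into three parts. C2-C7 rises to a double bond, and C5-N4 rises to a double bond. The products are the enol `[CH2:2]=[CH:7]O`, the imine `C=N` and the aldehyde `[CH2:9]=O`. The hydroxyl group on C7 and the oxygen on C9 stay where they are throughout.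

One molecule is thus split into three in a single step, and two questions are open. How high is the barrier of this fragmentation? How much does the number move when the level of theory is changed while the geometries are kept?

As a convention, energies are given in electronic energy at B3LYP-D3(BJ)/def2-SVP in the gas phase, unless something else is named, and a barrier is counted from the minimum at the reactant end of the path. For the geometry's own level the calculation gives a barrier of 92.0 kcal/mol in electronic energy above the minimum at the reactant end of the path at B3LYP-D3(BJ)/def2-SVP in the gas phase. On the product side it gives a reaction energy of 67.0 kcal/mol in electronic energy between the minima at the two ends of the path at B3LYP-D3(BJ)/def2-SVP in the gas phase.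

The next level keeps the functional and the basis set and leaves out the dispersion term. Here the calculation gives a barrier of 93.2 kcal/mol in electronic energy above the minimum at the reactant end of the path at B3LYP/def2-SVP//B3LYP-D3(BJ)/def2-SVP in the gas phase. As for the shift, going from B3LYP-D3(BJ)/def2-SVP to B3LYP/def2-SVP//B3LYP-D3(BJ)/def2-SVP, in electronic energy in the gas phase, raises the barrier, counted from the minimum at the reactant end of the path, by 1.2 kcal/mol. The fragmentation then comes out with a reaction energy of 64.6 kcal/mol in electronic energy between the minima at the two ends of the path at B3LYP/def2-SVP//B3LYP-D3(BJ)/def2-SVP in the gas phase.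

The third level changes both the functional and the basis set. The calculation gives a barrier of 96.7 kcal/mol in electronic energy above the minimum at the reactant end of the path at M06-2X/def2-TZVP//B3LYP-D3(BJ)/def2-SVP in the gas phase. The products lie at a reaction energy of 66.5 kcal/mol in electronic energy between the minima at the two ends of the path at M06-2X/def2-TZVP//B3LYP-D3(BJ)/def2-SVP in the gas phase. As for the shift against the geometry's own level, going from B3LYP-D3(BJ)/def2-SVP to M06-2X/def2-TZVP//B3LYP-D3(BJ)/def2-SVP, in electronic energy in the gas phase, raises the barrier, counted from the minimum at the reactant end of the path, by 4.7 kcal/mol.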